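`c1ccc(-c2cc[c:6]([N:2]=[N+:8]=[N-:5])[n:3]c2)cc1`

One bond to make, N3-N5, and none to break. That new bond joins N3, the ring nitrogen of the pyridine, to N5, the terminal nitrogen of the azide chain. In the same step C6-N2 gains double-bond character.

Now the starting material, `[N-]=[N+]=Nc1ccc(-c2ccccc2)cn1`, which with labels is `c1ccc(-c2cc[c:6]([N:2]=[N+:8]=[N-:5])[n:3]c2)cc1`. It is a single molecule, so this is a ring closure inside one molecule and there is no partner to keep track of. The core is a pyridine ring. The azide chain sits on C6, the ring carbon directly bonded to N3, and it runs N2, N8, N5 in a row, with N2 as the atom attached to C6. As drawn, N8 carries a formal plus charge and N5 a formal minus charge. N3 carries no group. The only other substituent is a phenyl group, on the ring carbon across from C6. One ring carbon bearing hydrogen separates that phenyl-bearing carbon from N3, and the remaining two ring carbons, both bearing hydrogen, lie between it and C6.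

The product is `c1ccc(-c2cc[c:6]3[n:2][n:8][n:5][n:3]3c2)cc1`, an isomer of the starting material, since no atom leaves. It has two fused rings: the original six-membered ring and a new five-membered ring made of four nitrogens and one carbon. Going round the new ring: C6, N2, N8, N5, N3, and back to C6. The two rings share C6 and N3, and the whole azide chain is now part of the new ring. The drawn product has no formal charges. The phenyl group stays on the same carbon of the six-membered ring, outside the new ring.

For this reaction's class there is a card, counted over 53 reactions that we computed ourselves; as drawn, each is an azide-tetrazole ring closure, and each has a path that joins its two ends; all of them start from a 2-azidopyridine with a group at position 5. The level is ωB97M-V/def2-TZVP//B3LYP-D3(BJ)/def2-SVP in the gas phase, the energies are electronic, and a barrier counts from the minimum at the reactant end of the path. The card's barriers have a median of 20.2 kcal/mol; eight of ten lie between 19.9 kcal/mol and 20.5 kcal/mol. The card's test on itself: each member is left out in turn and given the median of the others; the mean absolute error is 0.2 kcal/mol, and 100% of the estimates lie within two kcal/mol. This reaction's own estimate, made without it, is 20.2 kcal/mol. The calculation gives a barrier of 20.1 kcal/mol. Among the card's barriers this one lies inside the span that holds eight of ten. The estimate missed by 0.1 kcal/mol, too high; that is about as large as the card's mean error of 0.2 kcal/mol. At the saddle point, N3-N5: between 1.97 Å and 1.98 Å in eight of ten of the card's reactions, 1.98 Å by the card's estimate, 1.98 Å in the calculation. Judged by how far the bond changes have come, the transition state is early.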